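Let's start with the reaction as drawn on the board: `C=C[N:2]=[N+:6]=[N-:5].CCO[C:1](C)=[CH2:4]>>C=C[N:2]1[N:6]=[N:5][CH2:4][C@:1]1(C)OCC`. What sits on the reacting atoms? On the azide, N2 carries a vinyl group, N6 is the central nitrogen with the formal plus charge, and N5 is the terminal nitrogen with the formal minus charge and nothing further attached. On the alkene, C1 carries a methyl group and an ethoxy group, while its partner C4 is a methylene end.

The step drawn here, read from left to right, is a 1,3-dipolar cycloaddition of an azide to an alkene.

Which bonds must change? You can read that from the two sides. N2-C1 is a new bond, and N5-C4 is a new bond. C1-C4 drops to a single bond, and N2-N6 drops to a single bond. The product holds a ring of five atoms: N2, N6, N5, C4 and C1.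

The saddle point and the minima on both sides were optimised at B3LYP-D3(BJ)/def2-SVP. At the saddle point, the reacting atoms form a ring of five atoms. Two other levels, B3LYP-D3(BJ)/def2-TZVP and M06-2X/6-311+G(d,p), enter as single points on those same geometries. So here are your open questions. How high is the barrier at each level? And how far apart do the levels stand?

Energies are given in electronic energy at B3LYP-D3(BJ)/def2-SVP in the gas phase and a barrier is counted from the separated molecules, unless something else is named. Begin with the level of the geometry itself, where the calculation gives a barrier of 13.8 kcal/mol at B3LYP-D3(BJ)/def2-SVP in the gas phase, in electronic energy, above the separated molecules. Now keep the functional and change the basis set: on those geometries you get a barrier of 18.4 kcal/mol at B3LYP-D3(BJ)/def2-TZVP//B3LYP-D3(BJ)/def2-SVP in the gas phase, in electronic energy, above the separated molecules. What if both parts of the level's name change? On the same geometries, the answer comes out as a barrier of 20.3 kcal/mol at M06-2X/6-311+G(d,p)//B3LYP-D3(BJ)/def2-SVP in the gas phase, in electronic energy, above the separated molecules.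

Now turn to the product side, taking the levels in the same order. You start from a reaction energy of -27.3 kcal/mol at B3LYP-D3(BJ)/def2-SVP in the gas phase, in electronic energy, between the separate, relaxed molecules of the two sides. With the change of basis set, you have a reaction energy of -20.9 kcal/mol at B3LYP-D3(BJ)/def2-TZVP//B3LYP-D3(BJ)/def2-SVP in the gas phase, in electronic energy, between the separate, relaxed molecules of the two sides. With the change of both parts, you have a reaction energy of -31.8 kcal/mol at M06-2X/6-311+G(d,p)//B3LYP-D3(BJ)/def2-SVP in the gas phase, in electronic energy, between the separate, relaxed molecules of the two sides.

So how far apart are the barriers? Put each one beside the barrier at the geometry's own level, again in the same order. With B3LYP-D3(BJ)/def2-SVP as the reference, B3LYP-D3(BJ)/def2-TZVP//B3LYP-D3(BJ)/def2-SVP gives a barrier, counted from the separated molecules, that is 4.6 kcal/mol higher, in electronic energy in the gas phase. And for the last level, with B3LYP-D3(BJ)/def2-SVP as the reference, M06-2X/6-311+G(d,p)//B3LYP-D3(BJ)/def2-SVP gives a barrier, counted from the separated molecules, that is 6.5 kcal/mol higher, in electronic energy in the gas phase.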